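What sits on or next to the reacting atoms? You can read it off the step as drawn: `F[C:3]([CH:5]=[CH2:7])=[CH2:2].O=C(C(F)(F)F)[CH:9]=[CH2:8]>>O=C(C(F)(F)F)[C@@H:9]1[CH2:7][CH:5]=[C:3](F)[CH2:2][CH2:8]1`. As drawn, from left to right, this step is a Diels-Alder reaction. On the left you have two molecules. The diene `[CH2:7]=[CH:5][C:3](=[CH2:2])F` is a chain of four carbons, C2, C3, C5 and C7, with double bonds at C3-C2 and C7-C5. Its two ends, C2 and C7, are methylene ends. Fluorine sits on the inner carbon C3, right next to C2, while the other inner carbon, C5, carries one hydrogen. The dienophile `[CH2:8]=[CH:9]C(=O)C(F)(F)F` has its double bond at C9-C8. C8 is a methylene end, and C9 carries one hydrogen and the trifluoroacetyl group, whose carbonyl carbon is bonded directly to C9. What stands on the right? You have one molecule, `O=C([C@@H:9]1[CH2:7][CH:5]=[C:3](F)[CH2:2][CH2:8]1)C(F)(F)F`, with a ring of six carbons running C9, C7, C5, C3, C2, C8 and back to C9. Which bonds are new? C7-C9 forms, and C2-C8 forms. Which double bonds are gone? C7-C5, C3-C2 and C9-C8 each drop to a single bond. C5-C3 rises to a double bond, with fluorine on its C3 end. C9 is drawn as a stereocentre in the product.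

Reaction energies are differences between the separate, relaxed molecules of the two sides; all energies are electronic energies in the gas phase; the two levels differ in how the energy is computed, not in the structures: the geometries are those of B3LYP-D3(BJ)/def2-SVP. This step's reaction energy is -46.4 kcal/mol at B3LYP-D3(BJ)/def2-SVP and -38.8 kcal/mol at B3LYP-D3(BJ)/def2-TZVP; that is a shift of +7.6 kcal/mol. In this class, with 4,069 steps counted, the median shift is +7.6 kcal/mol and eight of ten fall between +5.0 kcal/mol and +8.9 kcal/mol; this step is among those counted and lies inside that span. Given a further step of the class, the reaction energy at B3LYP-D3(BJ)/def2-TZVP is estimated as the one at B3LYP-D3(BJ)/def2-SVP plus 7.6 kcal/mol, usually to within 2.6 kcal/mol, as far as that span reaches from the median; the margin tells how well the one level can stand in for the other in this class, not how accurate either is. Worked on this step, -46.4 kcal/mol plus 7.6 kcal/mol makes -38.8 kcal/mol: the value at B3LYP-D3(BJ)/def2-TZVP, to the tenth.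

How often such an estimate holds was counted on some computed cases of the class; for further cases it may hold less often.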